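`FC[C:7](CF)=[O+:6][O-:3].[OH2:4]>>FC[C:7](CF)([O:6][OH:3])[OH:4]`

`C[C:7](C)=[O+:6][O-:3].[OH2:4]>>C[C:7](C)([O:6][OH:3])[OH:4]`

One class holds both reactions shown: taken from left to right as drawn, either one is an addition of the O-H bond of a single water or alcohol molecule across a carbonyl oxide, computed in the gas phase.

Same in both: the reacting core, labels included. The left-hand side is two separate molecules, a carbonyl oxide and one water. In the carbonyl oxide, C7 is double-bonded to O6, which carries the formal plus charge, and O6 is single-bonded to the terminal O3, which carries the formal minus charge. The water brings O4 with H4 on it. The right-hand side is one neutral molecule: C7 holds the hydroxyl oxygen O4 and a chain of O6, O3 and H4. For both reactions, C7-O4 forms and O3-H4 forms. O4-H4 breaks. C7-O6 drops to a single bond. Now the changed group: the two carbons attached to C7 are fluoromethyl carbons in the fluoro member, each with one fluorine where the hydrogen member has a hydrogen on its methyl carbons. On each side of the reaction those carbons sit next to C7, and each fluorine sits one atom further off.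

At neither level is a structure relaxed again: reactants and products stand as optimised at B3LYP-D3(BJ)/def2-SVP; only the level changes; the reaction energies stay electronic and in the gas phase; two reaction energies within 1.0 kcal/mol of each other are too close to call; otherwise the more negative one is named as the lower; one definition serves both members: right-hand side less left-hand side, taken between the separate, relaxed molecules of the two sides.

Taken at B3LYP-D3(BJ)/def2-SVP, the reaction energy is -51.3 kcal/mol in the fluoro member's case and -44.1 kcal/mol in the hydrogen member's: a difference of 7.2 kcal/mol, and the fluoro member lies lower.

At ωB97M-V/def2-TZVP the reaction energy of the fluoro member is -49.5 kcal/mol and that of the hydrogen member -42.4 kcal/mol: the fluoro member is lower in reaction energy by 7.1 kcal/mol.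

The hydrogen member's reaction energy less the fluoro member's equals the energy of an exchange on paper, in which the hydrogen member's reaction runs forwards and the fluoro member's backwards.

Putting ωB97M-V/def2-TZVP in place of B3LYP-D3(BJ)/def2-SVP shifts the fluoro member's reaction energy by +1.8 kcal/mol and the hydrogen member's by +1.7 kcal/mol; that takes the difference from +7.2 kcal/mol to +7.1 kcal/mol: a change of 0.1 kcal/mol.

For 132 pairs from 95 reactions of the class, the median shift of a reaction energy is 1.4 kcal/mol in size, the median change of a difference 1.2 kcal/mol; eight in ten differences change by 1.9 kcal/mol or less; for the 87 pairs that can be ranked at B3LYP-D3(BJ)/def2-SVP, the ranking at ωB97M-V/def2-TZVP is the same in 73, reversed in 1 and too close to call in 13; this pair is part of that count.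

In the case of one more pair from this class, take the difference as it stands at B3LYP-D3(BJ)/def2-SVP and use that value at ωB97M-V/def2-TZVP: eight pairs out of ten stay within 1.9 kcal/mol; the ranking is kept in 73 of 87 ranked pairs; single reaction energies are shifted more, but less than twice as much: 1.4 kcal/mol against 1.2 kcal/mol in the median; what is measured is the change of level, not the error of either level.

Held against that rule, this pair's difference changes by 0.1 kcal/mol, within the rule's 1.9 kcal/mol; the ranking is the same both times: the fluoro member lies lower at B3LYP-D3(BJ)/def2-SVP and at ωB97M-V/def2-TZVP.

How often such an estimate holds was counted on some computed cases of the class; for further cases it may hold less often.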